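Question: for the ring closure of `C[c:5]1[c:7](O)[n:2][nH][c:9]1O` to `CC1=C(O)N2NC12O`, name the bonds that change and follow the reaction along its computed path from the reactant end to the product end.

Answer. One bond has to be made, and as drawn none has to be broken: C9-N2 forms. The labelled reaction is `C[c:5]1[c:7](O)[n:2][nH][c:9]1O>>C[C:5]1=[C:7](O)[N:2]2N[C:9]21O`. In the reactant `C[c:5]1[c:7](O)[n:2][nH][c:9]1O` the five ring atoms are C5, C7, N2, the nitrogen that carries a hydrogen, and C9. C5 bears the methyl group, while C7 and C9 each bear a hydroxyl group. N2 and C9 are both bonded to the hydrogen-bearing nitrogen and have no bond to each other. Joining them closes a ring of three atoms, made of N2, that nitrogen and C9, which is fused to a ring of four atoms, made of C5, C7, N2 and C9. This bicyclic skeleton is the product `C[C:5]1=[C:7](O)[N:2]2N[C:9]21O`. In it C9 has four single bonds, namely to C5, to N2, to the neighbouring nitrogen and to its hydroxyl oxygen. The one double bond that remains in the drawing lies between C5 and C7.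

Three questions are open. How long is the new bond, and how high is the energy, at chosen points of the path? Where on the path does the transition state lie? How high is the barrier?

Two conventions come before any number. For the bonds, bond orders are Wiberg bond orders in the IAO basis. For the energies, energies are given in electronic energy at B3LYP-D3(BJ)/def2-SVP in the gas phase, unless something else is named, and a barrier is counted from the minimum at the reactant end of the path.

The path is taken from the reactant end, and the thing to look at is the distance across the five-membered ring between C9 and N2. The calculation finds that at 10% of the stretch of the path in which the bonds change the electronic energy at B3LYP-D3(BJ)/def2-SVP in the gas phase is 85.5 kcal/mol above the minimum at the reactant end of the path, with C9-N2 at 1.95 Å (bond order 0.24).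

Next comes the place of the saddle point. According to the calculation, the transition state lies at 34% of the stretch of the path in which the bonds change. Measured on the bonds themselves, judged by how far the bond changes have come, the transition state is central. As for the new bond, C9-N2 reaches half of its change at 40% of the stretch of the path in which the bonds change.

Beyond the saddle point the same contact is looked at again, now on the product side. The calculation finds that at 49% of the stretch of the path in which the bonds change the electronic energy at B3LYP-D3(BJ)/def2-SVP in the gas phase is 87.1 kcal/mol above the minimum at the reactant end of the path, with C9-N2 at 1.76 Å (bond order 0.56).

Does the path hold any stop between the two ends? In the calculation, the path has a single stage.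

The height of the climb remains. For this ring closure the calculation gives an 87.8 kcal/mol barrier in electronic energy above the minimum at the reactant end of the path at B3LYP-D3(BJ)/def2-SVP in the gas phase. With the energy taken again on the same geometries, the calculation gives an 82.6 kcal/mol barrier in electronic energy above the minimum at the reactant end of the path at ωB97M-V/def2-TZVP//B3LYP-D3(BJ)/def2-SVP in the gas phase.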